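`O[c:4]1[c:8](O)[c:9](O)[nH][cH:5]1`

What becomes of the bonds C9-C5, C9-C8, C8-C4 and C4-C5 in the step `O[c:4]1[c:8](O)[c:9](O)[nH][cH:5]1>>O[C:4]1=[C:8](O)[C:9]2(O)N[CH:5]12`? Its class: steps of two public data sets, computed anew, in which bonds between the same elements form, break and change their order in the same pattern. C9-C5 has to be made, and it is the single bond that forms; no bond breaks as drawn, and the other three bonds change their order. C9-C8 drops to a single bond. C8-C4 rises to a double bond. C4-C5 drops to a single bond. The reactant is a pyrrole: a five-membered ring of the nitrogen and the four carbons C9, C8, C4 and C5, drawn with one double bond between C9 and C8 and another between C4 and C5. The ring nitrogen carries a hydrogen and stands between C9 and C5, and these two carbons are the ones that become bonded to each other. C9 bears a hydroxyl group, as do its neighbour C8 and the next carbon round the ring, C4. C5 bears a hydrogen and is the one ring carbon without a hydroxyl group. The new bond therefore joins a carbon with a hydroxyl group to a carbon with a hydrogen. No second molecule takes part, and no hydrogen moves between atoms: reactant and product are isomers. The product has two rings fused at C9-C5: a three-membered ring of C9, C5 and the nitrogen, and a four-membered ring of C9, C8, C4 and C5. Its one double bond lies between C4 and C8, and each of these carbons bears a hydroxyl group. C9 and C5 each carry four single bonds, and the nitrogen has its hydrogen and two single bonds to carbon. Counted from the minimum at the reactant end of the path: electronic energies, gas phase, geometries from B3LYP-D3(BJ)/def2-SVP throughout. From M06-2X/def2-TZVP to ωB97M-V/def2-TZVP this step's barrier goes from 89.3 kcal/mol to 87.0 kcal/mol: by -2.3 kcal/mol. That move has a median of -1.2 kcal/mol in its class (60 steps computed alike) and runs from -1.9 kcal/mol to -0.7 kcal/mol in eight of ten: this step lies under the lower end of that span. What to allow for on a next step of this class computed alike: 0.7 kcal/mol around the barrier at M06-2X/def2-TZVP with the class's median added, as in eight of ten or more of these steps. For this step the sum did not come within the allowance: 88.1 kcal/mol, 1.1 kcal/mol from its barrier at ωB97M-V/def2-TZVP; taken as it is, the barrier at M06-2X/def2-TZVP misses that at ωB97M-V/def2-TZVP by 2.3 kcal/mol; this step is one of the 60 steps counted.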